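In the reaction as drawn, `CC(=O)O[C:5]([CH:7]=[CH2:9])=[CH2:8].CO/[CH:2]=[CH:3]/C#N>>CO[C@H:2]1[CH2:9][CH:7]=[C:5](OC(C)=O)[CH2:8][C@@H:3]1C#N`, an ester oxygen sits on C5 of the diene, next to the methylene end C8 and the vinyl carbon C7, while the dienophile carries a methoxy group on C2 and a cyano group on C3. The step drawn here, read from left to right, is a Diels-Alder reaction. C9-C2 and C8-C3 form, so a six-membered ring closes. C2-C3, C9-C7 and C5-C8 each drop to a single bond, and C7-C5 rises to a double bond.

The forecaster reasoned that the cyano group withdraws electrons and the methoxy group donates them, and that the donor partly cancels the acceptor. The dienophile would then be only moderately activated, and the barrier should be somewhat raised. The forecaster reasoned that two pi bonds are traded for two sigma bonds, so the reaction should be strongly exothermic. The lost conjugation of the dienophile was expected to offset part of that gain.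

The path studied here is the exo one, with the cyano group as the reference group, and at its saddle point the reacting atoms form a ring of six. For the energies that follow, here the level is ωB97M-V/def2-TZVP//B3LYP-D3(BJ)/def2-SVP in the gas phase, energies are told in electronic energy and a barrier is measured from the separated molecules, save where something else is named. The calculation gives the exo path a barrier of 24.3 kcal/mol at ωB97M-V/def2-TZVP//B3LYP-D3(BJ)/def2-SVP in the gas phase, in electronic energy, above the separated molecules. As to the height of that saddle point, the blind forecast of 22.5 kcal/mol for the barrier in electronic energy above the separated molecules at ωB97M-V/def2-TZVP//B3LYP-D3(BJ)/def2-SVP in the gas phase proved 1.8 kcal/mol too low, which counts as a hit.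

The count can also start at the complex of the two partners, the minimum at the reactant end of the path. From that minimum the saddle point stands at a barrier of 31.8 kcal/mol at ωB97M-V/def2-TZVP//B3LYP-D3(BJ)/def2-SVP in the gas phase, in electronic energy, above the complex of the two partners. Counted from the complex of the two partners the barrier in electronic energy at B3LYP-D3(BJ)/def2-SVP in the gas phase is 8.5 kcal/mol higher than counted from the separated molecules. One caution: in a basis of this size each partner borrows the other's basis functions once the two are close, which lowers the complex and the transition state by a few kcal/mol against the separated molecules (basis-set superposition).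

The same geometries can also be taken to other levels. The barrier in electronic energy above the separated molecules in the gas phase, always with the saddle point and the minima on both sides as optimised at B3LYP-D3(BJ)/def2-SVP, comes to 18.2 kcal/mol at B3LYP-D3(BJ)/def2-SVP, 19.9 kcal/mol at M06-2X/6-31G(d), 19.0 kcal/mol at PBE0-D3(BJ)/def2-TZVP, 23.7 kcal/mol at ωB97X-D/6-311+G(d,p) and 24.3 kcal/mol at ωB97M-V/def2-TZVP. Taking these levels in turn, with B3LYP-D3(BJ)/def2-SVP as the reference, M06-2X/6-31G(d)//B3LYP-D3(BJ)/def2-SVP gives a barrier, counted from the separated molecules, that is 1.7 kcal/mol higher, in electronic energy in the gas phase. In the same way, with B3LYP-D3(BJ)/def2-SVP as the reference, PBE0-D3(BJ)/def2-TZVP//B3LYP-D3(BJ)/def2-SVP moves the barrier, counted from the separated molecules, by no more than 0.8 kcal/mol, in electronic energy in the gas phase: the two values count as about the same. Likewise, with B3LYP-D3(BJ)/def2-SVP as the reference, ωB97X-D/6-311+G(d,p)//B3LYP-D3(BJ)/def2-SVP gives a barrier, counted from the separated molecules, that is 5.5 kcal/mol higher, in electronic energy in the gas phase.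

The step ends in the cyclohexene `CO[C@H]1CC=C(OC(C)=O)C[C@@H]1C#N`. The step has a reaction energy of -43.0 kcal/mol at ωB97M-V/def2-TZVP//B3LYP-D3(BJ)/def2-SVP in the gas phase, in electronic energy, between the separate, relaxed molecules of the two sides. The blind forecast of -35.0 kcal/mol for the reaction energy in electronic energy between the separate, relaxed molecules of the two sides at ωB97M-V/def2-TZVP//B3LYP-D3(BJ)/def2-SVP in the gas phase proved 8.0 kcal/mol too high. The path has a reaction energy of -30.6 kcal/mol at ωB97M-V/def2-TZVP//B3LYP-D3(BJ)/def2-SVP in the gas phase, in electronic energy, between the minima at the two ends of the path. The path also has a reaction energy of -25.7 kcal/mol at B3LYP-D3(BJ)/def2-SVP in the gas phase, in electronic energy, between the minima at the two ends of the path.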